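I start with what the forecaster could see. It had the two drawn structures, the bonds that change, the level and the medium. It had no energy, no length, no bond order.

I look at the same drawing. The reactant is `C=[C:1](O[C:9](C)=[CH2:6])[CH:7]=O`. An ether oxygen joins two alkene carbons, C1 and C9. C1 carries the formyl carbon C7. C9 carries a methyl group and the methylene carbon C6. The product is `C=[C:1]1O[C:9]1(C)[CH2:6][CH:7]=O`. Now C1, C9 and the oxygen make a ring of three atoms as drawn. C7 sits on C6. I go through the bonds. C1-C9 forms. C7-C6 forms. C1-C7 breaks. C9-C6 drops to a single bond. The formyl group moves from C1 to C6, and the reacting atoms C1, C7, C6 and C9 close a ring of four atoms at the transition state.

Next, the forecaster's line of thought. The forecaster reasoned that the reactant profits from an aldehyde conjugated with its alkene. It reasoned that the product gives this up and takes on a small ring with an exocyclic double bond. The step should therefore cost energy, in the forecaster's view. From that cost the forecaster inferred a transition state that would look like the product. The new bond from C1 to C9 was expected to be rather short already, and the bond from C1 to C7 was expected to be stretched a long way. The forecaster argued that a group migration joined to a ring closure would be geometrically demanding and should carry a large barrier. It thought that no polar arrangement of groups would open a charge-separated route in the gas phase. The forecaster judged that the methyl group on C9 would give some help to developing positive character there, but that this help should fall short of the cost.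

Now I turn to the calculation, and geometry comes before energy. I ask how long the closing bond is at the saddle point. The optimised structure has C1-C9 at 1.78 Å at the transition state. On this distance, the forecast of 2.02 Å for C1-C9 is 0.24 Å longer than the calculated value. Then the bond that lets the formyl group go. It begins with C1-C7 at 1.49 Å at the reactant end of the path, and the saddle point shows C1-C7 at 1.82 Å at the transition state. The forecast of 2.20 Å for C1-C7 is 0.38 Å longer than the calculated value. The third bond is the one from the formyl carbon to the methylene end, and here C7-C6 at the transition state, 1.67 Å, is shorter than C1-C7, 1.82 Å.

How high is the saddle point? I fix the convention once: the level is ωB97M-V/def2-TZVP//B3LYP-D3(BJ)/def2-SVP in the gas phase and the energies are given in electronic energy, unless something else is named; a barrier is counted from the minimum at the reactant end of the path. The reaction energy comes before the climb, and I find a 5.7 kcal/mol reaction energy in electronic energy between the minima at the two ends of the path at ωB97M-V/def2-TZVP//B3LYP-D3(BJ)/def2-SVP in the gas phase. For the climb itself the computed result is a barrier in electronic energy above the minimum at the reactant end of the path at ωB97M-V/def2-TZVP//B3LYP-D3(BJ)/def2-SVP in the gas phase that comes to 69.8 kcal/mol. Set against that figure, the blind forecast of 50.0 kcal/mol for the barrier in electronic energy above the minimum at the reactant end of the path at ωB97M-V/def2-TZVP//B3LYP-D3(BJ)/def2-SVP in the gas phase lies 19.8 kcal/mol under the calculated value.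

What remains is the look of the transition state. I need bond orders for that, and charges are IAO charges and bond orders are Wiberg bond orders in the IAO basis, at B3LYP-D3(BJ)/def2-SVP. I take the bonds one at a time. C7-C6 has covered 72% of the way to its product bond order at the transition state. C1-C7 has covered 45% of the way to its product bond order. C1-C9 has covered 35% of the way to its product bond order. As for the sequence, along the path C7-C6 changes before C1-C9, and the path runs in one stage. Over the whole set, on average the three forming and breaking bonds stand at 51% of their change in bond order at the transition state. Concerning its place along the path, the blind forecast that the transition state would be late does not hold: this is a central transition state.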